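`O=[CH:2]CC(O)(O)[CH:5]=[O:12]>>O=[C:2]1CC(O)(O)[CH:5]1[OH:12]` is the first reaction, and `[H]/[N:3]=[N:8]\C[C:7](O)=[O:10]>>O[C:7]12C[N:8]1[NH:3][O:10]2` is the second reaction. Each arrow runs from an open chain to a cyclic product, and each chain carries a hydroxyl group, a methylene group and at least one carbon-oxygen double bond.

The first reaction starts from a chain of four carbon atoms with an aldehyde group at each end. Read along it, C2 is an aldehyde carbon that carries H2 and its own oxygen; next comes a methylene group; next a carbon that bears two hydroxyl groups; and at the other end stands C5, the second aldehyde carbon, double-bonded to O12.

Two bonds form and one breaks. C5-C2 forms and joins the two ends of the chain. O12-H2 forms on the oxygen of the aldehyde group at C5. C2-H2 breaks. C5-O12 drops to a single bond.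

Atom by atom, H2 moves from C2 to O12, from one end of the chain to the other. C2 keeps its own oxygen and ends as a ketone carbon, bonded to the methylene carbon and to C5. C5 keeps its own hydrogen and ends bonded to C2, to the diol carbon and to a hydroxyl oxygen, O12.

The methylene group and the carbon with its two hydroxyl groups come through unchanged. At the end of the arrow stands what was absent at the start: a ring of four carbon atoms, bearing a ketone group and three hydroxyl groups. Both aldehyde groups are gone.

At the transition state the reacting atoms form a ring of four atoms: C2, H2, O12 and C5. The calculation locates that saddle point on the path from the open chain to the cyclic ketone.

Each barrier is counted from the minimum at the reactant end of the path; all stand at ωB97M-V/def2-TZVP on geometries from B3LYP-D3(BJ)/def2-SVP in the gas phase. Temperature 298.15 K; zero-point and thermal terms from a frequency calculation at B3LYP-D3(BJ)/def2-SVP.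

For the first reaction, in kcal/mol: 83.8 in electronic energy, 81.0 with zero-point energy, 80.5 as an enthalpy, 82.1 as a free energy (harmonic, 1 atm), 81.8 as a free energy (low modes after Grimme, 1 M).

The second reaction starts from a carboxylic acid whose methylene group carries a diazene. Read along the chain, N3 bears a hydrogen and is double-bonded to N8; N8 is bonded to the methylene carbon; that carbon is bonded to the acid carbon C7; and C7 bears a hydroxyl group and is double-bonded to O10.

Two bonds form here: C7-N8 and N3-O10. C7-O10 drops to a single bond, and N8-N3 drops to a single bond. None of the bonds breaks in the drawing.

Each of the two double bonds of the chain ends as a single bond, and the product has no double bond at all. The hydrogen on N3 stays there, the hydroxyl group stays on C7, and the methylene group stays between C7 and N8.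

N8 ends with three single bonds, to N3, to C7 and to the methylene carbon. C7 ends with four, to the hydroxyl oxygen, to O10, to N8 and to the methylene carbon.

The product holds two rings that share C7-N8, the new bond: a three-membered ring of C7, N8 and the methylene carbon, and a four-membered ring of C7, N8, N3 and O10. The acid group and the diazene are gone.

At the transition state the reacting atoms again form a ring of four atoms: N3, N8, C7 and O10.

The second reaction's barrier in kcal/mol: electronic energy 85.8; with zero-point energy 84.8; enthalpy 84.1; free energy (harmonic, 1 atm) 85.9; free energy (low modes after Grimme, 1 M) 85.7.

Laid side by side, the two drawings part at their hydrogen atoms: one or more of the bonds that form or break in the first reaction end at a hydrogen atom, in the second reaction none does; both start from one molecule and end as one; the two are paired because their electronic barriers lie within 5.0 kcal/mol, their heavy atoms within three, they share no molecule and are not of one class.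

Read from the structures, the two chains share a motif. In each, a carbon-oxygen double bond drops to a single bond, and the carbon of that bond takes up a new bond that closes a ring. In each, the oxygen of that same bond takes up a new partner too: a hydrogen in the first reaction, a nitrogen in the second reaction. In each, the methylene group ends as a ring member.

The two also part in much. The first reaction has eight heavy atoms, carbon and oxygen alone; the second reaction has six, two of them nitrogen. The first reaction uses one of its two carbon-oxygen double bonds and keeps the other; the second reaction uses its one carbon-oxygen double bond and its one nitrogen-nitrogen double bond. The first reaction moves an atom from one end of the chain to the other; the second reaction moves none, and joins atoms of the chain to one another. The first product has one ring, made of carbon atoms alone; the second product has two, and nitrogen and oxygen atoms sit in them.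

The bonds to hydrogen can be counted off the drawings: six in the first chain, one on each aldehyde carbon, two on the methylene carbon and two on the hydroxyl oxygens; four in the second chain, one on the nitrogen end, two on the methylene carbon and one on the hydroxyl oxygen. Each product has the same count as its chain.

From 1 atm to 1 M neither free-energy barrier moves: in each reaction one species becomes one saddle point. Apart from the standard state, the last step moves the first reaction's barrier by about -0.4 and the second's by about -0.2 kcal/mol: the low modes' treatment after Grimme.

The second reaction's barrier is the higher in both: by 2.0 kcal/mol in electronic energy and by 3.9 kcal/mol in free energy (low modes after Grimme, 1 M), a gap wider by 1.9 kcal/mol.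

Zero-point energy changes the first reaction's barrier less the second's by -1.8, the step to enthalpy by +0.2, the step to free energy by -0.2 and the last step by -0.1 kcal/mol: -1.9 kcal/mol in all, from -2.0 kcal/mol in electronic energy to -3.9 kcal/mol in free energy (low modes after Grimme, 1 M); a plus raises the first reaction's barrier against the second's.

The largest of the four parts is that of zero-point energy; among pairs of this kind (a hydrogen at the changing bonds in one reaction alone; both from one molecule to one) drawn as this one is, computed alike, in which one step leads at all, it is that step in 74 of every 100.

With zero-point energy the first reaction's barrier changes by -2.8 and the second reaction's by -1.0 kcal/mol: the lower step, by 1.8 kcal/mol, is the first reaction's.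

C2-H2, the bond that breaks, sits at one end of the open chain, in the aldehyde group beside the methylene group.

Above 2,500 cm-1 the first reaction has six modes in the reactant and five at the saddle point, the second four and four; in both the first count equals the number of bonds to hydrogen atoms; the first reaction has one such mode fewer at its saddle point and one bond to hydrogen that breaks, C2-H2; the second reaction has none fewer and none that breaks.

Both drawings carry bonds to hydrogen that stay intact, on the methylene group and the hydroxyl groups, and beside them stands everything else: of the two zero-point steps the modes above 2,500 cm-1 give -4.2 in the first reaction and 0.0 kcal/mol in the second, 4.2 kcal/mol apart, the lower in the first reaction; all other modes together give +1.4 in the first and -1.0 kcal/mol in the second.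

For the pair at hand, one chain that passes a hydrogen from end to end and one that keeps each hydrogen on its atom, the zero-point step is the lower where a hydrogen is among the atoms whose bonds form or break, as in 79 of 100 pairs of this kind; here every pair of the kind is counted, whichever step leads, and only the two zero-point steps are compared.

Stretches of bonds to hydrogen make up the modes above 2,500 cm-1; the first reaction's saddle point has one such stretch fewer than the reactant, that of the bond to hydrogen that breaks, and that stretch's zero-point energy comes off the barrier; of the 4.2 kcal/mol that the modes above 2,500 cm-1 put between the two zero-point steps, all other modes together take back 2.4 kcal/mol.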